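The first thought on seeing the structures concerns charge: `O=c1c2c(scc2[C@@H]2C[N:5](CC2)CCC[CH2:3][Br:7])nc[nH]1>>c1[nH]c(c2c(n1)scc2[C@@H]1C[N+:5]2([CH2:3]CCC2)CC1)=O.[Br-:7]` has a neutral molecule on its left and a cation with bromide on its right. The step is a displacement of bromide by an amine of the same chain, which closes a ring. The reactant holds a saturated five-membered ring with a tertiary amine nitrogen in it. That nitrogen is N5, and the four-carbon chain on it runs out to C3, which bears Br7. The product has a new five-membered ring, and its positively charged nitrogen belongs to two rings. Between the two sides, N5-C3 forms and C3-Br7 breaks.

The forecaster reasoned that the barrier would come almost entirely from the electrostatic cost of pulling charge apart. It argued that attraction within the ion pair would offset part of that cost. The forecaster judged the amine a good nucleophile and bromide a good leaving group. The short tether should hold the nitrogen close to C3. The forecaster reasoned that the five-membered closure would fall short of a collinear attack, at some added cost. The forecaster inferred a single figure for the barrier from these points. For the geometry, the forecaster expected a late transition state, because the step should be uphill until the ions were well formed. The carbon-bromine bond should therefore be strongly stretched. The forming N5-C3 bond should be fairly short, though well above its final length. The forecaster thought the ring constraint would decide the value of that distance.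

A neural network potential named OrbMol v2 produced both energies and geometries. The zero is the path's first minimum, with gas-phase electronic energy, unless said otherwise. The calculation returns a barrier of 23.9 kcal/mol. The blind forecast of 23.0 kcal/mol for the barrier proved 0.9 kcal/mol too low. For the step as a whole there is a reaction energy of -2.3 kcal/mol, from the first minimum to the last, with the products still together as an ion pair. The path began from a single starting conformer.

The geometry comes next, beginning with the two sides of the step. The reactant has a C3-Br7 length of 1.95 Å at the start of the path, and the product side has N5-C3 measuring 1.51 Å at the product end. The Wiberg bond orders were taken from GFN2-xTB. The saddle point shows N5-C3 with a bond order of 0.32 in the transition state and C3-Br7 with a bond order of 0.56. By these bond orders, the saddle lies earlier than the forecaster expected. Its computed structure shows N5-C3 at 2.05 Å at the saddle. The guess of 2.05 Å for N5-C3 came out right to the printed digit. For the breaking bond in that same structure, the computed distance is C3-Br7 at 2.47 Å in the transition structure. The forecast of 2.55 Å for C3-Br7 proved 0.08 Å too long. The potential was built to copy ωB97M-V in def2-TZVPD.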